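The bonds to be made and broken are named by the atom labels of the reaction as drawn: `[CH:6]#[N+:3][NH-:5].COC(=O)O[CH:1]=[CH2:4]>>COC(=O)O[C@@H:1]1[NH:5][N:3]=[CH:6][CH2:4]1`. As drawn, from left to right, this step is a 1,3-dipolar cycloaddition of a nitrile imine to an alkene. The nitrile imine `[CH:6]#[N+:3][NH-:5]` is a chain of three heavy atoms, C6, N3 and N5. C6 carries one hydrogen and is triply bonded to N3, which bears a formal positive charge; N5, at the other end of the chain, carries one hydrogen and a formal negative charge. The alkene `[CH2:4]=[CH:1]OC(=O)OC` is methyl vinyl carbonate. Its carbon-carbon double bond joins C1 to C4. C4 is a methylene end with two hydrogens, while C1 carries one hydrogen and the oxygen that ties the vinyl unit to the carbonate group, whose other single-bonded oxygen carries the methyl group. None of the atoms of the carbonate group is labelled as a reacting atom. Two bonds form: C6-C4 joins the carbon end of the chain to the methylene end of the alkene, and N5-C1 joins the nitrogen end of the chain to the oxygen-bearing carbon. C4-C1 drops to a single bond. C6-N3 drops to a double bond. N3-N5 is drawn as a single bond on both sides of the arrow. No bond is lost outright. In the product `COC(=O)O[C@H:1]1[CH2:4][CH:6]=[N:3][NH:5]1`, the two new bonds close a five-membered ring of C1, N5, N3, C6 and C4. C1 is now a stereocentre bearing the carbonate oxygen and one hydrogen, C4 is a ring methylene, N5 keeps its hydrogen, and the formal charges on N3 and N5 are gone. The geometries come from B3LYP-D3(BJ)/def2-SVP; the barriers, electronic energies in the gas phase, count from the separated molecules. +3.5 kcal/mol: by so much this step's barrier moves from B3LYP-D3(BJ)/def2-SVP, 4.2 kcal/mol, to ωB97M-V/def2-TZVP, 7.7 kcal/mol. Eight of ten of the 173 steps of its class computed alike show a move between +3.0 kcal/mol and +5.3 kcal/mol, with a median of +3.7 kcal/mol: this step lies inside that span. Add the class's median to a barrier at B3LYP-D3(BJ)/def2-SVP: in eight of ten or more of these steps the sum lay within 1.6 kcal/mol of the barrier at ωB97M-V/def2-TZVP; on a next step of the class allow for as much. This step's own sum, 7.9 kcal/mol, misses its barrier at ωB97M-V/def2-TZVP by 0.2 kcal/mol: within the allowance; with nothing added the two barriers lie 3.5 kcal/mol apart; this step is one of the 173 steps counted.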